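`CO[C:8](=[CH2:3])[O:6][CH2:2]/[CH:4]=[CH:1]/C1OCCO1>>CO[C:8]([CH2:3][C@@H:1](C1OCCO1)[CH:4]=[CH2:2])=[O:6]`

The reactant as drawn is an open chain: a ketene acetal whose second oxygen holds an allyl chain that ends at a dioxolane ring. In the product a methyl ester stands beside a vinyl group. C3-C1 forms and O6-C2 breaks. Of the new carbon-carbon bond between the terminal methylene of the ketene acetal and the alkene carbon next to the dioxolane, and the carbon-oxygen bond between the acetal oxygen and the allylic methylene, which has come furthest at the transition state?

The reacting atoms form a ring of six atoms at the transition state, a boat.

Bond by bond, the Wiberg order (IAO basis, at B3LYP-D3(BJ)/def2-SVP) at the reactant end of the path, then at the transition state, then at the product end: C3-C1 0.00, 0.23, 0.97; O6-C2 0.93, 0.45, 0.00; C8-O6 1.05, 1.34, 1.78; C2-C4 1.02, 1.35, 1.98; C3-C8 1.73, 1.49, 0.97; C4-C1 1.92, 1.57, 1.01.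

O6-C2 joins the acetal oxygen to the allylic methylene, and C3-C1 joins the methylene end of the ketene acetal to the alkene carbon that bears the dioxolane. In the computed bond orders, of the bonds that form or break, O6-C2, which breaks, has come furthest at the transition state, 52% of its change in bond order, and C3-C1, which forms, least, 24%.

The synchronicity at the transition state is 0.63: it is counted only over the bonds that form or break (C3-C1 and O6-C2), not over those that only change their order, and 1 would mean that all of them have gone through the same share of their change in bond order.

In e, and once more in the order reactant end of the path, transition state, product end, the labelled atoms bear these IAO charges, at B3LYP-D3(BJ)/def2-SVP: C3 -0.47, -0.37, -0.29; C8 0.39, 0.42, 0.52; O6 -0.35, -0.44, -0.46; C2 -0.04, -0.11, -0.29; C4 -0.14, -0.19, -0.12; C1 -0.17, -0.09, -0.10.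

C3 is the terminal methylene carbon of the ketene acetal, doubly bonded as drawn to the carbon that bears both oxygens. By the computed charges, among the labelled atoms C3 has become more positive by 0.10 e on the way to the transition state, more than any other.

About half of the shift in charge on the labelled atoms is done by the transition state.

Added up over the changing bonds that end at one atom, the Wiberg orders at the reactant end of the path, at the transition state and at the product end come to: C3 (C3-C1 and C3-C8): 1.73, 1.72, 1.94, at the transition state neither lowest nor highest by as much as 0.10.

For the passage of the allyl chain from O6 to C3 the calculation finds a barrier in electronic energy above the reactant at its lowest located minimum at ωB97M-V/def2-TZVP//B3LYP-D3(BJ)/def2-SVP in the gas phase that comes to 26.5 kcal/mol.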